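Notes on one step, as drawn: `N[CH2:9][CH2:2][OH:1].CC(O)[C:8](=[O:4])[NH2:7]>>[O:1]=[CH2:2].CC(O)[C:8]([OH:4])([NH2:7])[CH2:9]N`.

At first sight the forecaster pictured a cyclic group transfer in one move, with C9 passing from C2 to C8 and H1 passing from O1 to O4. It reasoned that the ring of the transition state would run through O1, H1, O4, C8, C9 and C2. The forecaster expected two features to make the step hard. It argued that an amino group alone would do little to support carbanion character at C9. Breaking C2-C9 should therefore cost a great deal before C8-C9 could pay it back. The forecaster judged C8 a poor electrophile, since the nitrogen lone pair would delocalize into C8 and O4. It expected a tetrahedral product high in energy, and it reasoned from there to a transition state lying toward the product. The forecaster expected the transfer of H1 to be easy and to trail the motion of the heavy atoms. It guessed values for the barrier, for the C2-C9 distance and for the O4-H1 distance, and it expected a late transition state.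

Back to what the drawing itself says. C2-C9 breaks and C8-C9 forms, and O1-H1 breaks and O4-H1 forms. C2-O1 rises to a double bond and C8-O4 drops to a single bond. On the right stand the small carbonyl molecule carrying O1 and the tetrahedral carbon C8, now bearing O4, N7 and C9.

Now the calculation. The level is M06-2X/def2-TZVP//B3LYP-D3(BJ)/def2-SVP in the gas phase and the energies are given in electronic energy, unless something else is named; a barrier is counted from the separated molecules. For the bookkeeping, partner A is `N[CH2:9][CH2:2][OH:1]`, which bears O1, C2, H1 and C9, and partner B is `CC(O)[C:8]([NH2:7])=[O:4]`, which bears O4, N7 and C8. Splitting the climb into distortion and interaction, the 123.6 kcal/mol of electronic energy to distort partner A, the 23.4 kcal/mol of electronic energy to distort partner B and the electronic interaction energy of -78.0 kcal/mol between them add up to the barrier of 69.0 kcal/mol in electronic energy above the separated molecules at B3LYP-D3(BJ)/def2-SVP in the gas phase. The number to keep from this note is a 77.9 kcal/mol barrier in electronic energy above the separated molecules at M06-2X/def2-TZVP//B3LYP-D3(BJ)/def2-SVP in the gas phase. The blind forecast of 50.0 kcal/mol for the barrier in electronic energy above the separated molecules at M06-2X/def2-TZVP//B3LYP-D3(BJ)/def2-SVP in the gas phase was 27.9 kcal/mol too low. For the whole step there is an 18.9 kcal/mol reaction energy in electronic energy between the separate, relaxed molecules of the two sides at M06-2X/def2-TZVP//B3LYP-D3(BJ)/def2-SVP in the gas phase.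

On to the geometry. Along the carbon skeleton the calculation has C2-C9 measuring 1.53 Å at the reactant end of the path and then C2-C9 measuring 2.26 Å at the transition state. The forecast of 2.15 Å for C2-C9 was 0.11 Å too short, which counts as a hit. The new carbon-carbon bond shows C8-C9 measuring 2.32 Å, against C8-C9 measuring 1.55 Å at the product end of the path. On the side of O1 there is O1-H1 measuring 0.98 Å at the reactant end of the path and then O1-H1 measuring 1.45 Å at the transition state. On the side of O4 the optimised structure has O4-H1 measuring 1.04 Å. The forecast of 1.15 Å for O4-H1 was 0.11 Å too long.

For the electronic side, bond orders are Wiberg bond orders in the IAO basis and charges are IAO charges, at B3LYP-D3(BJ)/def2-SVP. The carbon giving up C9 has C2 with a charge of -0.04 e at the reactant end of the path and then C2 with a charge of 0.06 e at the transition state. The carbon taking up C9 has C8 with a charge of 0.43 e at the reactant end of the path and then C8 with a charge of 0.34 e at the transition state. The three bonds that only change order come out with C2-O1 with a bond order of 1.53, C8-O4 with a bond order of 1.18 and C8-N7 with a bond order of 1.18; C8-N7 is drawn single on both sides, and counts here only because its computed order changes as the amide conjugation is lost.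

Now the heavy-atom bonds: C8-C9 has covered 38% of the way to its product bond order, and C2-C9 has covered 65% of the way to its product bond order. The hydrogen's two bonds come next: O4-H1 has covered 76% of the way to its product bond order, and O1-H1 has covered 78% of the way to its product bond order. The blind forecast that the transfer of H1 would trail the heavy atoms does not hold: by this measure the transfer is ahead of both C8-C9 and C2-C9. Along the path O1-H1 and O4-H1 change together. The path has a single stage. The four forming and breaking bonds have made 64% of their change in bond order on average at the transition state, with a synchronicity of 0.87 at the transition state. The blind forecast that the transition state would be late holds: the transition state is late.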